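Which bonds change in the step below, and how is its reaction energy corrected?

In `FC(F)(F)c1ccc([C:3]#[N+:6][N-:4][C:1](c2ccccc2)=[O:2])cc1>>FC(F)(F)c1ccc(-[c:3]2[o:2][c:1](-c3ccccc3)[n:4][n:6]2)cc1`, a phenyl ring bearing a trifluoromethyl group para to C3 sits on C3, and an unsubstituted phenyl ring sits on C1, the carbon attached to O2.

The step drawn here, read from left to right, is a ring closure of an N-acyl nitrile imine to a 1,3,4-oxadiazole.

The reactant is an open chain of five atoms, running C3, N6, N4, C1, O2, with the two aryl groups as its substituents. C3 and N6 share a triple bond. N6 carries a formal positive charge and N4 a formal negative charge. N4 bears the benzoyl group, whose carbonyl carbon is C1 and whose carbonyl oxygen is O2, joined by a double bond.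

The product is an uncharged molecule built around a five-membered ring made of those same five atoms. Its ring holds one oxygen, O2, two carbons, C3 and C1, and two nitrogens, N4 and N6, with the aryl groups on C3 and C1.

C3 and O2 are the ends of the chain, and C3-O2 forms between them, closing the ring. It is the one new bond on the product side, and the drawing shows no bond that breaks outright. Written with alternating single and double bonds, the ring shows three further changes. C1-O2 drops to a single bond. N4-C1 rises to a double bond. C3-N6, a triple bond in the reactant, is a double bond in the product. The formal charges on N6 and N4 are gone in the product.

Energies, geometries and harmonic frequencies alike come from B3LYP-D3(BJ)/def2-SVP, gas phase; both reaction energies are taken between the reactant and the product, each at its lowest located minimum, the reactant side's energy being taken off the product side's; in this class one molecule becomes another.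

This step's reaction energy is -32.9 kcal/mol in electronic energy and -31.3 kcal/mol with zero-point energy: a correction of +1.6 kcal/mol.

The correction is a change in zero-point energy, the energy that every vibration keeps even at absolute zero: as many molecules leave as entered, and what changes is how stiff the vibrations are.

For the 14,077 computed steps of whatever class in which one molecule becomes another, the largest with 26 non-hydrogen atoms, the median of the corrections is 0.0 kcal/mol and four in five fall between -0.9 kcal/mol and +1.8 kcal/mol; without a class to go by, the estimate is the electronic reaction energy itself, give or take 1.8 kcal/mol.

Counting this class alone, 134 steps give a median correction of +1.6 kcal/mol, four in five between +1.5 kcal/mol and +1.9 kcal/mol; this step lies inside that range.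

Knowing the class sharpens the estimate: add 1.6 kcal/mol to the electronic reaction energy of a further step to reach the one with zero-point energy, margin 0.3 kcal/mol, that range's farthest reach from its median; both margins are on the correction between the two kinds of energy, neither on the level's own error.

This step by the coarser rule: -32.9 kcal/mol unchanged, against -31.3 kcal/mol from the calculation, a gap of 1.6 kcal/mol, inside that rule's margin of 1.8 kcal/mol.

The class's rule on this step: -32.9 kcal/mol plus 1.6 kcal/mol gives -31.3 kcal/mol, which is the computed value to the tenth; here the class's rule comes nearer. This step's electronic reaction energy is better taken from ωB97M-V/def2-TZVP, which on the same geometries gives -41.9 kcal/mol.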